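`C=C/[CH:8]=[N+:4](/C)[O-:6].CCC[C:9]#[N:7]`

Let us draw five atoms in a ring on the board: C8, N4, O6, C9 and N7, the reacting atoms of `C=C/[CH:8]=[N+:4](/C)[O-:6].CCC[C:9]#[N:7]>>C=C[C@@H:8]1[N:4](C)[O:6][C:9](CCC)=[N:7]1`. The step drawn here, read from left to right, is a 1,3-dipolar cycloaddition of a nitrone to a nitrile. On the left, N4 carries a positive formal charge and a methyl group, O6 carries a negative formal charge, and C8 holds a vinyl group. C9 is the nitrile carbon, with its propyl chain, triply bonded to N7. Reading across, we see two bonds form: C8-N7 and O6-C9. C8-N4 drops to a single bond, and N7-C9 is drawn double on the right. The formal charges are gone in the product, a ring of five atoms with N4 and O6 side by side.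

Now we ask what we mean when we say the barrier of this step. Is it one number? How far does it move when we keep the geometries and change the level? What does a solvent continuum do to it? And where does the step end?

To fix our terms, the level is ωB97M-V/def2-TZVP//B3LYP-D3(BJ)/def2-SVP in the gas phase and the energies are given in electronic energy, unless something else is named; a barrier is counted from the separated molecules. Our starting figure is a barrier in electronic energy above the separated molecules at ωB97M-V/def2-TZVP//B3LYP-D3(BJ)/def2-SVP in the gas phase that comes to 15.9 kcal/mol.

Now we hold the structures in place and vary only the way the energy is evaluated. The barrier in electronic energy above the separated molecules in the gas phase, always with the saddle point and the minima on both sides as optimised at B3LYP-D3(BJ)/def2-SVP, comes to 14.3 kcal/mol at B3LYP-D3(BJ)/def2-SVP, 16.9 kcal/mol at M06-2X/6-311+G(d,p), 18.0 kcal/mol at M06-2X/def2-TZVP and 15.9 kcal/mol at ωB97M-V/def2-TZVP. What is the shift against the level of the geometries? Set against B3LYP-D3(BJ)/def2-SVP, M06-2X/6-311+G(d,p)//B3LYP-D3(BJ)/def2-SVP raises the barrier, counted from the separated molecules, by 2.6 kcal/mol, both in electronic energy in the gas phase. With the other basis set of that functional, set against B3LYP-D3(BJ)/def2-SVP, M06-2X/def2-TZVP//B3LYP-D3(BJ)/def2-SVP raises the barrier, counted from the separated molecules, by 3.7 kcal/mol, both in electronic energy in the gas phase.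

The medium comes next, with two continuum models for each of two solvents. Going from the gas phase to a conductor-like polarizable continuum model of acetonitrile at B3LYP-D3(BJ)/def2-SVP, in electronic energy, raises the barrier, counted from the separated molecules, by 4.7 kcal/mol. The second model of that solvent stands beside it: going from the gas phase to the SMD (solvation model based on density) continuum model of acetonitrile at B3LYP-D3(BJ)/def2-SVP, in electronic energy, raises the barrier, counted from the separated molecules, by 4.0 kcal/mol. For the other solvent, going from the gas phase to a conductor-like polarizable continuum model of toluene at B3LYP-D3(BJ)/def2-SVP, in electronic energy, raises the barrier, counted from the separated molecules, by 2.5 kcal/mol. Its second model comes next: going from the gas phase to the SMD (solvation model based on density) continuum model of toluene at B3LYP-D3(BJ)/def2-SVP, in electronic energy, raises the barrier, counted from the separated molecules, by 2.5 kcal/mol.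

Where does the step lead, once the ring has closed? The level of the geometries gives a reaction energy of -7.5 kcal/mol in electronic energy between the minima at the two ends of the path at B3LYP-D3(BJ)/def2-SVP in the gas phase. Our reference level gives a reaction energy of -13.9 kcal/mol in electronic energy between the minima at the two ends of the path at ωB97M-V/def2-TZVP//B3LYP-D3(BJ)/def2-SVP in the gas phase.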